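I need the bonds that change, and I read them off `C[CH2:6][OH:5].COc1ccccc1[C:3](C(F)(F)F)=[O:1]>>C[CH:6]=[O:5].COc1ccccc1[C@@H:3](C(F)(F)F)[OH:1]`. H6-C3 forms. H5-O1 forms. H6-C6 breaks. O5-H5 breaks. That makes two bonds forming and two breaking. C6-O5 rises to a double bond, and C3-O1 drops to a single bond. So H6 goes from carbon to carbon, and H5 goes from oxygen to oxygen. C3 carries the trifluoromethyl group and an aromatic ring with a methoxy group on the neighbouring ring carbon. C6 carries a methyl group.

The step drawn here, read from left to right, is an uncatalysed transfer of two hydrogens from an alcohol to a carbonyl group.

Now my questions. How high is the saddle point between these two sides? What does the word barrier stand for here? When I swap one kind of energy for another, where does the number go? And where does it go on the same geometries at another level?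

I fix my convention now: what follows is electronic energy at ωB97M-V/def2-TZVP on geometries from B3LYP-D3(BJ)/def2-SVP in the gas phase, with each barrier counted from the separated molecules, wherever nothing else is named. My starting point is a 24.0 kcal/mol barrier at ωB97M-V/def2-TZVP//B3LYP-D3(BJ)/def2-SVP in the gas phase, in electronic energy, above the separated molecules.

I walk through the kinds of energy in order. Zero-point energy comes first, and I write down a 20.7 kcal/mol barrier at ωB97M-V/def2-TZVP//B3LYP-D3(BJ)/def2-SVP in the gas phase, in electronic energy with zero-point energy, above the separated molecules. The enthalpy of activation is the difference in enthalpy between the transition state and the reactants. For that kind of energy I write down a 20.0 kcal/mol barrier at ωB97M-V/def2-TZVP//B3LYP-D3(BJ)/def2-SVP in the gas phase, in enthalpy, above the separated molecules. Free energy is next, and the calculation places a 33.2 kcal/mol barrier at ωB97M-V/def2-TZVP//B3LYP-D3(BJ)/def2-SVP in the gas phase, in free energy (harmonic, 1 atm), above the separated molecules. Now I change the treatment of the low modes and note a 34.0 kcal/mol barrier at ωB97M-V/def2-TZVP//B3LYP-D3(BJ)/def2-SVP in the gas phase, in free energy (low modes after Grimme, 1 atm), above the separated molecules. The standard state is the remaining switch. With the harmonic treatment I note a 31.3 kcal/mol barrier at ωB97M-V/def2-TZVP//B3LYP-D3(BJ)/def2-SVP in the gas phase, in free energy (harmonic, 1 M), above the separated molecules. With the low modes after Grimme I note a 32.1 kcal/mol barrier at ωB97M-V/def2-TZVP//B3LYP-D3(BJ)/def2-SVP in the gas phase, in free energy (low modes after Grimme, 1 M), above the separated molecules.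

Now I hold the structures still and change the method. Level after level on the same structures (the saddle point and the minima on both sides, from B3LYP-D3(BJ)/def2-SVP), the barrier in electronic energy above the separated molecules in the gas phase reads 15.4 kcal/mol at B3LYP-D3(BJ)/def2-SVP, 26.6 kcal/mol at B3LYP/6-31G(d), 19.4 kcal/mol at B3LYP-D3(BJ)/6-31G(d), 22.8 kcal/mol at M06-2X/6-311+G(d,p) and 24.0 kcal/mol at ωB97M-V/def2-TZVP.

I take the gaps one at a time, starting from the method that made the geometries. For the first entry, set against B3LYP-D3(BJ)/def2-SVP, B3LYP/6-31G(d)//B3LYP-D3(BJ)/def2-SVP raises the barrier, counted from the separated molecules, by 11.2 kcal/mol; both barriers are in electronic energy in the gas phase. I move to the next entry, and set against B3LYP-D3(BJ)/def2-SVP, B3LYP-D3(BJ)/6-31G(d)//B3LYP-D3(BJ)/def2-SVP raises the barrier, counted from the separated molecules, by 4.0 kcal/mol; both barriers are in electronic energy in the gas phase. I move on again, and set against B3LYP-D3(BJ)/def2-SVP, M06-2X/6-311+G(d,p)//B3LYP-D3(BJ)/def2-SVP raises the barrier, counted from the separated molecules, by 7.4 kcal/mol; both barriers are in electronic energy in the gas phase.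

Solvent shifts are the remaining item on my list, and I take four continuum treatments in turn. I begin with this one: going from the gas phase to a conductor-like polarizable continuum model of acetonitrile at B3LYP-D3(BJ)/def2-SVP, in electronic energy, raises the barrier, counted from the separated molecules, by 2.5 kcal/mol. I switch the model: going from the gas phase to the SMD (solvation model based on density) continuum model of acetonitrile at B3LYP-D3(BJ)/def2-SVP, in electronic energy, raises the barrier, counted from the separated molecules, by 2.2 kcal/mol. I switch the solvent: going from the gas phase to a conductor-like polarizable continuum model of toluene at B3LYP-D3(BJ)/def2-SVP, in electronic energy, raises the barrier, counted from the separated molecules, by 1.4 kcal/mol. I switch the model once again: going from the gas phase to the SMD (solvation model based on density) continuum model of toluene at B3LYP-D3(BJ)/def2-SVP, in electronic energy, raises the barrier, counted from the separated molecules, by 1.6 kcal/mol.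

Where does the step lead?

The step shows a -8.3 kcal/mol reaction energy at B3LYP-D3(BJ)/def2-SVP in the gas phase, in electronic energy, between the minima at the two ends of the path.

It also shows a -8.9 kcal/mol reaction energy at ωB97M-V/def2-TZVP//B3LYP-D3(BJ)/def2-SVP in the gas phase, in electronic energy, between the minima at the two ends of the path.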